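The reaction as drawn is `C/[C:3](N)=[C:6](/N)[C:2](=O)[C:9]#N>>C[C:3]1(N)[C:2](=O)[C:6]1(N)[C:9]#N`. In this step two carbon-carbon bonds form, a carbon-carbon bond breaks and a carbon-carbon double bond becomes a single bond; the steps of its class, steps that start from one molecule, taken from a public data set and computed anew, all share this pattern of bonds between the same elements. Of a structure only the changing bonds, and which of them have an atom in common, decide on membership; 10 non-hydrogen atoms is the largest member's size. Of the bonds that have to be made and broken, C2-C3 forms, C6-C9 forms and C2-C9 breaks. C6-C3, the one carbon-carbon double bond of the reactant, drops to a single bond. The reactant is a single open chain of five carbon atoms, with no ring: a methyl carbon, C3, C6, C2 and C9. At one end of the double bond, C3 bears the methyl group and an amino group. At its other end, C6 bears the second amino group and is joined to C2. C2 is a carbonyl carbon, double-bonded to the oxygen atom and joined to C9, the carbon of the cyano group. C3 and C2 share no bond in the reactant; both are joined to C6. C6 and C9 share no bond there either; C2 stands between them. The product holds a three-membered ring of carbon atoms, C2, C3 and C6. In it C2 bears the carbonyl oxygen atom, C3 bears the methyl group and an amino group, and C6 bears an amino group and the cyano group through C9. The two barriers told here count from the minimum at the reactant end of the path; in this class one molecule passes through the saddle point; all at B3LYP-D3(BJ)/def2-SVP in the gas phase, the geometries and harmonic frequencies too. Vibrations keep half a quantum each even at absolute zero: the zero-point energy; its change on the way to the saddle point goes into the barrier. A correction of -2.6 kcal/mol leads from this step's barrier of 88.7 kcal/mol in electronic energy to 86.1 kcal/mol with zero-point energy. Among 257 steps of this class the correction runs from -3.1 kcal/mol to -1.3 kcal/mol in four cases of five, with -2.0 kcal/mol as its median; the step told here lies inside that range. With 2.0 kcal/mol taken off, the electronic barrier met the barrier with zero-point energy within 1.1 kcal/mol in at least four of five counted steps; the same serves for a further step of the class. Checked on this step itself: 86.7 kcal/mol from the rule, 86.1 kcal/mol from the calculation, a distance of 0.6 kcal/mol, inside the margin.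

How often such an estimate holds was counted on some computed cases of the class; for further cases it may hold less often.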